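`CCSC[C@@H](Cn1ccnc1)[C:6](c1ccc(Cl)cc1)=[O:7].[FeH2:8]<-1<-2(<-[C-]#[O+])<-[P:5](C(C)C)(C(C)C)CC[NH:4]2CC[P:9]1(C(C)C)C(C)C`

A: Our organic partner is a ketone: O7 sits on C6, and C6 is also bonded to a chlorophenyl ring and to a stereocentre. That stereocentre carries an imidazolylmethyl group, attached through a ring nitrogen, and an ethylthiomethyl group. Where is this ketone bound?

B: The drawing sets the chlorophenyl ketone beside an iron dihydride complex, with no bond between them: `CCSC[C@@H](Cn1ccnc1)[C:6](c1ccc(Cl)cc1)=[O:7].[FeH2:8]<-1<-2(<-[C-]#[O+])<-[P:5](C(C)C)(C(C)C)CC[NH:4]2CC[P:9]1(C(C)C)C(C)C>>CCSC[C@@H](Cn1ccnc1)[C@@H:6](c1ccc(Cl)cc1)[O-:7].[FeH+:8]<-1<-2(<-[C-]#[O+])<-[NH:4](CC[P:5]1(C(C)C)C(C)C)CC[P:9]2(C(C)C)C(C)C`. The two molecules lie together as a single complex at the start. Behind energies and geometries stands OrbMol v2, which is a neural network potential.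

A: What sits on the metal?

B: At the start Fe8 holds carbon monoxide and an amine pincer with two diisopropylphosphino arms. P5 and P9 are each linked to N4 by an ethylene bridge, and Fe8 also holds H8a and H8b.

A: Which atoms move?

B: As drawn, C6-H8b forms while Fe8-H8b breaks. What happens here is the shift of a hydride from a pincer complex of iron to a carbonyl group, as far as the ion pair. In the drawn product, O7 has a negative charge, Fe8 has a positive charge, and C6 is a new stereocentre.

A: Does H8b leave the metal entirely?

B: The drawing leaves it out, but at the end H8b is still held by Fe8 as well.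

A: And what becomes of H4?

B: H4 stays on N4, and at the end it holds O7 in an ion pair, and its own move was not followed.

A: Which spin state applies?

B: All three points were computed with paired spins, as a singlet.

A: What shape do the three points take?

B: Bond lengths at the start and the end are left out, as too few were checked. C6-H8b is 1.68 Å in the transition structure, and Fe8-H8b comes to 1.71 Å at the saddle. At the transition state O7···H4 stands at 1.82 Å, and N4-H4 comes to 1.03 Å at the transition state. O7-C6 is 1.25 Å at the saddle. Fe8-H8a is 1.53 Å at the saddle, and Fe8-N4 is 2.07 Å at the saddle. Fe8-P9 stands at 2.22 Å at the saddle, and at the transition state Fe8-P5 stands at 2.21 Å.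

A: And the energies?

B: OrbMol v2 was fitted to ωB97M-V/def2-TZVPD; a small network taught at this level on like steps corrected its electronic energies. Zero-point energy is left out of the electronic energies, and a hydrogen moves in this step. Gas-phase electronic energy is meant, measured from the starting minimum. This step has an 8.0 kcal/mol barrier. One conformer and arrangement of the partners was followed, and a lower one may exist. The end lies 1.4 kcal/mol above the start. The ion pair then faces a return barrier of 6.6 kcal/mol.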